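`Cl[c:6]1o[cH:4][cH:2][cH:8]1.FC(F)C[CH:3]=[O:1]`

What does exchanging the 2-furyl group for a difluoromethyl group on the aldehyde partner do to the barrier and the transition state of its cycloaddition with a chlorinated furan?

Both reactions start from the same ring, `Cl[c:6]1[cH:8][cH:2][cH:4]o1`, a furan with chlorine on C6, and in both aldehydes a methylene carbon stands between the carbonyl carbon C3 and the varied group. The difluoromethyl member is drawn as `Cl[c:6]1o[cH:4][cH:2][cH:8]1.FC(F)C[CH:3]=[O:1]>>FC(F)C[C@H:3]1[C@:6]2(Cl)O[C@@H:4]([CH:2]=[CH:8]2)[O:1]1`, and the 2-furyl member has the partner `c1coc(C[CH:3]=[O:1])c1`. In each reaction two bonds form, C6-C3 and C4-O1. In the same step C8-C2 rises to a double bond. C6-C8, C2-C4 and C3-O1 drop to single bonds. Both products carry chlorine on C6 and hold the ring oxygen as a bridge between C6 and C4.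

The varied group stands on the methylene carbon, and that carbon is bonded to C3, which gains a bond. Neither group sits on a reacting atom. Two questions are open. How high is the barrier in each member? And what happens to each of the two new bonds at the transition state?

The setting, unless another is named: electronic energy, ωB97M-V/def2-TZVP//B3LYP-D3(BJ)/def2-SVP, the gas phase, with a barrier measured from the separated molecules. For the barrier itself, going from the 2-furyl member to the difluoromethyl member raises the barrier in electronic energy above the separated molecules at ωB97M-V/def2-TZVP//B3LYP-D3(BJ)/def2-SVP in the gas phase by 1.5 kcal/mol, from 21.4 kcal/mol to 22.9 kcal/mol.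

Now the transition states. In each member the reacting atoms form a ring of six atoms, and each is endo. Bond orders are Wiberg bond orders in the IAO basis, at B3LYP-D3(BJ)/def2-SVP. The varied group stands one carbon away from C3. The next bond to ask about is C6-C3. How long is it in each member? The optimised structures have C6-C3 at 1.87 Å at the transition state of the difluoromethyl member, and beside it C6-C3 at 1.90 Å at the transition state of the 2-furyl member.

The other new bond joins the ring carbon C4 to the carbonyl oxygen O1. Across the two members, C4-O1 at the transition state of the difluoromethyl member, 2.02 Å, is longer than that bond at the transition state of the 2-furyl member, 1.98 Å. How do the two new bonds stand to each other? At the transition state of the difluoromethyl member, C4-O1 is less advanced than C6-C3. Set side by side, the two members are about the same in the share of its change in bond order that C6-C3 has made and the share of its change in bond order that C4-O1 has made, all at the transition state. Where on the path does the saddle point lie? In the calculation, the transition state is central in both members.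

Where does each reaction end? The reaction energy in electronic energy between the separate, relaxed molecules of the two sides at ωB97M-V/def2-TZVP//B3LYP-D3(BJ)/def2-SVP in the gas phase for the 2-furyl member, -2.9 kcal/mol, and that for the difluoromethyl member, -2.9 kcal/mol, are about the same.

One comparison of barriers remains. The barrier in electronic energy above the separated molecules at B3LYP-D3(BJ)/def2-SVP in the gas phase for the 2-furyl member, 19.7 kcal/mol, and that for the difluoromethyl member, 19.9 kcal/mol, are about the same.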